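Which bonds have to be made and which have to be broken in `C/[CH:2]=[CH:5]/[CH:6]=[CH:4]\[C:8](Cc1ccccc1)=[C:7]=O>>C[C@H:2]1[CH:5]=[CH:6][CH:4]=[C:8](Cc2ccccc2)[C:7]1=O`?

The step drawn here, read from left to right, is a six-electron ring closure of a dienylketene to a cyclohexa-2,4-dienone.

What stands on the left side? It is one open chain of carbon atoms. C2 carries a methyl group and one hydrogen and is doubly bonded to C5. C5 is singly bonded to C6, C6 is doubly bonded to C4, and C4 is singly bonded to C8. C8 is doubly bonded to C7, and C7 is doubly bonded to the oxygen, which ends the chain as a ketene. The double bond between C2 and C5 is drawn trans, and the one between C4 and C6 is drawn cis.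

What stands on the right side? It is again one molecule, now with a six-membered ring of carbon atoms that holds a ketone group.

Which bond is new? C7-C2 forms and closes the ring.

What is gone? No pair of atoms loses its connection; double bonds are what the left side gives up. C5-C2 drops to a single bond, C6-C5 rises to a double bond, C4-C6 drops to a single bond, C8-C4 rises to a double bond, and C7-C8 drops to a single bond.

What sits at the reacting atoms? On the right, C2 is a stereocentre drawn in one configuration, bonded to C5, C7, the methyl group and a hydrogen. C7 is the ketone carbon of the ring. C8 bears a benzyl group. C4, C5 and C6 each bear one hydrogen.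

Electronic energies in the gas phase are used throughout; each reaction energy is taken between the minima at the two ends of the path; both levels are run on one set of geometries, from B3LYP-D3(BJ)/def2-SVP.

The reaction energy of this step is -29.1 kcal/mol at M06-2X/def2-TZVP, -31.2 kcal/mol at ωB97M-V/def2-TZVP; that is a shift of -2.1 kcal/mol.

For this class (67 counted steps), the shift has a median of -2.0 kcal/mol, eight of ten from -2.4 kcal/mol to -1.8 kcal/mol; this step is among those counted and lies inside that span.

Given a further step of the class, take 2.0 kcal/mol off its reaction energy at M06-2X/def2-TZVP to estimate the one at ωB97M-V/def2-TZVP; 0.4 kcal/mol is the margin (how far that span reaches from its median); it is the shift's spread that the margin measures: how near either level comes to the true value is another matter.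

This step by the rule: -29.1 kcal/mol less 2.0 kcal/mol comes to -31.1 kcal/mol, where ωB97M-V/def2-TZVP gives -31.2 kcal/mol, 0.1 kcal/mol away, inside the margin.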